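`c1cccc(c1)Cn1nc(C(C)(C)C)[cH:2][c:4]1[C:7]([NH:6][c:1]1sc(CN)cn1)=[O:5]`

The part that moves is the C7-N6 link between the carbonyl on the pyrazole ring and the nitrogen that carries the thiazole ring. The molecule is drawn here: `c1cccc(c1)Cn1nc(C(C)(C)C)[cH:2][c:4]1[C:7]([NH:6][c:1]1sc(CN)cn1)=[O:5]`. No bond forms or breaks: this is a rotation around the carbon-nitrogen bond in an N-aryl amide. C7 hangs on C4 of the pyrazole ring, which also carries a tert-butyl group and, on a ring nitrogen, a benzyl group. N6 holds H6 and C1 of the thiazole ring, whose far carbon bears an aminomethyl group. The origin of energies and coordinates is OrbMol v2, a neural network potential.

The forecaster read the start as the unfavoured cis-type amide, with the thiazole ring pointing back toward the pyrazole ring, where crowding forced a ring out of the amide plane at a cost in conjugation. The end looked like the ordinary trans-type amide, with the thiazole ring lying flat and its sulfur making an attractive contact with O5, and the forecaster therefore placed it clearly downhill, by more than a simple amide's gap. The barrier from the stable side was judged somewhat below an ordinary amide's, as the electron-poor thiazole ring already drew on N6 and the acyl pyrazole competed as well. Subtracting the energy gap then gave the barrier from the strained start. At the saddle point, N6 was pictured as pyramidalising, its lone pair leaving the carbonyl and the axis stretching. The forecaster stopped that stretch a little short of a pure single bond, as C7 stayed attached to electron-withdrawing neighbours.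

The calculation then gave its own account. At the start H6 stands on the side of O5, and at the end C1 does. Barriers count from the starting minimum, as gas-phase electronic energy. The path crosses a saddle point 11.2 kcal/mol above the start. The path began from one initial conformer. The guess for the barrier, 12.0 kcal/mol, turned out 0.8 kcal/mol too high. The second minimum sits 3.3 kcal/mol below the first. For the end minus the start the guess was -6.5 kcal/mol, 3.2 kcal/mol too low. The end faces a return barrier of 14.5 kcal/mol. The potential mimics ωB97M-V with def2-TZVPD. At the start C7-N6 is 1.38 Å, at the transition state 1.45 Å, at the end 1.36 Å. The forecast of 1.44 Å for the axis at the saddle point was 0.01 Å too short. The sum of the three bond angles at N6 moves from 356° through about 340° at the transition state to 360°. At the saddle point both groups on N6 lean toward O5, one on each face of the carbonyl plane. The torsion angle O5-C7-N6-H6 reads 79° in the transition structure, against about 10° at the start and about -175° at the end. The torsion angle O5-C7-N6-C1 runs from about -150° through -51° at the saddle point to about 0°. C7-O5 is 1.20 Å in the transition structure, against 1.21 Å at the start and 1.22 Å at the end. The group joined through N6-C1 turns as well. The pyrazole ring on C4 also takes part. At the start the twist about C4-C7 (zero when flat) is about 50°, at the transition state about 10°, at the end about 20°. Only one of the two ways over the top was calculated.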